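We start on the board with what sits on the reacting atoms. With the trifluoromethyl group the reaction is `O=[C:2]=[C:7](F)F.FC(F)(F)[C:8]#[CH:4]>>O=[C:2]1[C:7](F)(F)[C:8](C(F)(F)F)=[CH:4]1`, and with chlorine it is `O=[C:2]=[C:7](F)F.Cl[C:8]#[CH:4]>>O=[C:2]1[C:7](F)(F)[C:8](Cl)=[CH:4]1`. The ketene partner is the same in both. C2 carries the oxygen and C7 carries two fluorines. On the alkyne, C4 carries its hydrogen and C8 carries the group we vary. C7-C8 forms, C2-C4 forms, C7-C2 drops to a single bond, and C4-C8 drops from a triple to a double bond. The product we draw holds a four-membered ring. The one change sits on C8 itself, an atom that gains a bond, and C4 is its neighbour.

What might we say from the drawings alone? The forecaster reasoned that C2 would be the electrophilic site and that the alkyne would attack it through C4. It reasoned that C2-C4 would run ahead of C7-C8 and that positive charge would build on C8. The forecaster expected the lone pairs of chlorine to donate into that carbon, and it thought the trifluoromethyl group would destabilize the charge there. The forecaster assumed that the inductive pull of chlorine would offset part of that donation. The forecaster concluded that the chloro member should have the lower barrier, and it also guessed a size for the gap.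

Barriers are counted from the separated molecules; unless something else is named they are given in electronic energy, in the gas phase, at ωB97M-V/def2-TZVP//B3LYP-D3(BJ)/def2-SVP. As to the order of the two members, the blind forecast that the chloro member would have the lower barrier holds: the barrier in electronic energy above the separated molecules at ωB97M-V/def2-TZVP//B3LYP-D3(BJ)/def2-SVP in the gas phase for the trifluoromethyl member, 13.8 kcal/mol, is higher than that for the chloro member, 10.9 kcal/mol. Setting them side by side, the barrier in electronic energy above the separated molecules at ωB97M-V/def2-TZVP//B3LYP-D3(BJ)/def2-SVP in the gas phase of the trifluoromethyl member lies 2.9 kcal/mol above that of the chloro member. The blind forecast of 4.0 kcal/mol for the gap by which the chloro member would lie below the other, both barriers taken in electronic energy above the separated molecules at ωB97M-V/def2-TZVP//B3LYP-D3(BJ)/def2-SVP in the gas phase, came out 1.1 kcal/mol too large, which counts as a hit.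

Now we look at the two transition states. The charges are IAO charges and the bond orders are of Wiberg's kind, in the IAO basis, at B3LYP-D3(BJ)/def2-SVP. The bond to ask about next is C7-C8, which closes onto the carbon bearing the varied group. C7-C8 at the transition state of the trifluoromethyl member, 2.76 Å, is shorter than that bond at the transition state of the chloro member, 2.90 Å. Turning to C2-C4 and two of the carbons, the two members are about the same in the C2-C4 distance, the charge on C2 and the charge on C8, all at the transition state. Each member also has its own two bonds to compare. At the transition state of the trifluoromethyl member, C7-C8 is less advanced than C2-C4, and at the transition state of the chloro member, C7-C8 is less advanced than C2-C4. On position along the path, the transition state is early in both members.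

We go on to the charges at the two remaining reacting carbons. At C7, the charge on C7 at the transition state of the chloro member, 0.37 e, is more negative than that at the transition state of the trifluoromethyl member, 0.40 e. At C4, the charge on C4 at the transition state of the trifluoromethyl member, -0.12 e, is more positive than that at the transition state of the chloro member, -0.20 e.

Where does the step end? The reaction energy in electronic energy between the separate, relaxed molecules of the two sides at ωB97M-V/def2-TZVP//B3LYP-D3(BJ)/def2-SVP in the gas phase for the chloro member, -78.0 kcal/mol, is lower than that for the trifluoromethyl member, -73.0 kcal/mol. One energy comparison remains: the barrier in electronic energy above the separated molecules at B3LYP-D3(BJ)/def2-SVP in the gas phase for the trifluoromethyl member, 8.3 kcal/mol, is higher than that for the chloro member, 5.3 kcal/mol.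

Does the barrier go with the C7-C8 distance at the transition state in this pair?

In this pair the lower barrier in electronic energy above the separated molecules at ωB97M-V/def2-TZVP//B3LYP-D3(BJ)/def2-SVP in the gas phase goes with the longer C7-C8 distance at the transition state.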